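Question: how high is the barrier for the addition of `C=C[C:6]#[N+:9][O-:7]` to `O=C1CCC[CH:2]=[C:4]1F`, how long are the two forming bonds at the saddle point, and where on the way from reactants to product does that saddle point lie?

The forecaster could see the drawn structures, the list of bonds that change, and the level and medium asked for. It could see no energy, no length and no bond order from the calculation. The structures themselves say this much. One molecule is a linear unit of carbon, nitrogen and oxygen with a formal positive charge on N9 and a formal negative charge on O7, and its carbon C6 carries a vinyl group. The other is a six-membered ring ketone with a double bond C2-C4 beside the carbonyl group; C4 sits next to the carbonyl carbon and bears the fluorine, and C2 bears a hydrogen. In the product C6-C2 forms and O7-C4 forms, so a new five-membered ring is fused onto the six-membered one. To fix the names, partner A is `C=C[C:6]#[N+:9][O-:7]`, which bears C6, O7 and N9, and partner B is `O=C1CCC[CH:2]=[C:4]1F`, which bears C2 and C4.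

The forecaster mistook the carbon end of the dipole for its nucleophilic terminus, which in a nitrile oxide is the oxygen. It thought that conjugation with the carbonyl group should make the ring carbon further from the carbonyl the electrophilic one. From this pairing the forecaster expected the carbon-carbon bond to be the more advanced of the two at the saddle point. The carbon-oxygen bond was expected to trail, since the forecaster thought that such bonds generally come later in additions of this kind and that the fluorinated carbon would be the harder place to close onto. For the barrier, the forecaster reasoned that the vinyl group and the carbonyl group should bring the frontier levels of the two molecules closer. It assumed that the fluorine and the carbon becoming quaternary would push the value up somewhat from what it thought usual for this kind of addition. The forecaster argued that a ring closure releasing much energy should have a saddle point on the reactant side, with both new bonds still stretched.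

Now the answer, starting with geometry. The reacting atoms form a ring of five atoms at the saddle point, and the path has a single stage. The optimised structure has C6-C2 measuring 2.14 Å at the transition state. On this carbon-carbon distance, the forecast of 2.15 Å for C6-C2 was 0.01 Å too long, which counts as a hit. The other closing contact appears as O7-C4 measuring 2.41 Å. The forecast of 2.40 Å for O7-C4 was 0.01 Å too short, which counts as a hit. For reference, the finished ring has C6-C2 measuring 1.51 Å at the product end of the path and O7-C4 measuring 1.41 Å.

How far have the bonds come in electronic terms? One convention is needed here: the bond orders are of Wiberg's kind, in the IAO basis and the charges are IAO charges, at B3LYP-D3(BJ)/def2-SVP. By that count C6-C2 has covered 34% of the way to its product bond order at the transition state, and O7-C4 has covered 17% of the way to its product bond order. The motion across the saddle point belongs to a single imaginary frequency of 415i cm-1, and of the stretching of the two forming bonds in the imaginary mode, C6-C2 makes up 74%. Averaged, the two forming bonds have made 25% of their change in bond order on average at the transition state. As to the position of the saddle point on the path, the blind forecast that the transition state would be early holds: the saddle point is early.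

The energies remain, and they need their convention as well: what follows is electronic energy with zero-point energy at ωB97M-V/def2-TZVP on geometries from B3LYP-D3(BJ)/def2-SVP in the gas phase wherever nothing else is named, with each barrier counted from the separated molecules. The overall change from the two molecules to the bicyclic product comes out as a -48.2 kcal/mol reaction energy in electronic energy with zero-point energy between the separate, relaxed molecules of the two sides at ωB97M-V/def2-TZVP//B3LYP-D3(BJ)/def2-SVP in the gas phase. Splitting the climb between the two molecules, the electronic distortion energy of partner B at B3LYP-D3(BJ)/def2-SVP in the gas phase, 5.7 kcal/mol, is smaller than that of partner A, 18.7 kcal/mol. Set against these costs is an electronic interaction energy of -15.8 kcal/mol between the two distorted partners at the transition state at B3LYP-D3(BJ)/def2-SVP in the gas phase. The choice of functional matters for the height: one alternative gives a 9.5 kcal/mol barrier in electronic energy with zero-point energy above the separated molecules at B3LYP-D3(BJ)/def2-SVP in the gas phase, another a 16.8 kcal/mol barrier in electronic energy with zero-point energy above the separated molecules at ωB97X-D/def2-TZVP//B3LYP-D3(BJ)/def2-SVP in the gas phase. At the reference level the calculation arrives at a 14.7 kcal/mol barrier in electronic energy with zero-point energy above the separated molecules at ωB97M-V/def2-TZVP//B3LYP-D3(BJ)/def2-SVP in the gas phase. Regarding that height, the blind forecast of 13.0 kcal/mol for the barrier in electronic energy with zero-point energy above the separated molecules at ωB97M-V/def2-TZVP//B3LYP-D3(BJ)/def2-SVP in the gas phase was 1.7 kcal/mol too low, which counts as a hit.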